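Student: Which bonds have to be made and broken in `N[c:6]1[cH:9][c:4](O)[nH:3][cH:2]1>>N[C:6]1=[CH:9][C:4]2(O)[CH:2]1[NH:3]2`, and what barrier does that take?

Tutor: The step makes one bond, C4-C2, and the drawn structures keep all five ring bonds of the reactant in place. By its class are meant the steps of two public data sets, computed anew, that share its pattern of bonds formed, broken and changed in order between the same elements.

Now take the reactant `N[c:6]1[cH:2][nH:3][c:4](O)[cH:9]1` atom by atom. It is a pyrrole, a five-membered ring that runs C2, N3, C4, C9, C6 and back to C2. N3 bears a hydrogen, and C2 and C9 bear one hydrogen each. C4 bears a hydroxyl group and C6 bears an amino group. Every atom is neutral as drawn.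

The two atoms that have to meet are the neighbours of N3. C2 and C4 are joined through N3 on one side and through C6 and C9 on the other, so the new bond runs across the ring. Nothing has to be broken, and no hydrogen changes its place. What has to change is the bonding inside the ring. C4-C9 drops to a single bond, C6-C2 drops to a single bond, N3-C4 and N3-C2 each drop from an aromatic to a single bond, and C6-C9 rises to a double bond.

The product `N[C:6]1=[CH:9][C:4]2(O)[NH:3][CH:2]12` is new in its two fused rings: a three-membered ring of C4, C2 and N3 and a four-membered ring of C4, C9, C6 and C2, which share C4-C2. C4 now bears four single bonds, one of them to the hydroxyl oxygen, and C2 bears its hydrogen beside three ring bonds. The amino group now stands on the double bond, at C6.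

Electronic energies in the gas phase, barriers from the minimum at the reactant end of the path; both levels on geometries from B3LYP-D3(BJ)/def2-SVP.

Between M06-2X/def2-TZVP and ωB97M-V/def2-TZVP this step's barrier moves by -1.2 kcal/mol: from 86.5 kcal/mol to 85.3 kcal/mol. Eight of ten of the 60 steps of its class computed alike show a move between -1.9 kcal/mol and -0.7 kcal/mol, with a median of -1.2 kcal/mol: this step lies inside that span. Add the class's median to a barrier at M06-2X/def2-TZVP: in eight of ten or more of these steps the sum lay within 0.7 kcal/mol of the barrier at ωB97M-V/def2-TZVP; on a next step of the class allow for as much. On this step itself 86.5 kcal/mol with the median added gives 85.3 kcal/mol, 0.0 kcal/mol from the 85.3 kcal/mol at ωB97M-V/def2-TZVP: within that allowance; without the median added the miss is 1.2 kcal/mol; this step is one of the 60 steps counted.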